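`O=c1o[cH:1][cH:2][cH:8][cH:3]1.C1CC1[CH:4]=[CH2:6]>>O=C1O[C@@H:1]2[CH:2]=[CH:8][C@H:3]1[C@@H:4](C1CC1)[CH2:6]2`

`O=c1o[cH:1][cH:2][cH:8][cH:3]1.C[Si](C)(C)O[CH:4]=[CH2:6]>>C[Si](C)(C)O[C@H:4]1[C@@H:3]2C(=O)O[C@@H:1]([CH:2]=[CH:8]2)[CH2:6]1`

The two reactions shown share their class: either one, taken from left to right as drawn, is a Diels-Alder reaction of a 2-pyrone with an alkene.

One change separates the two structures: the group on C4 is cyclopropyl in the cyclopropyl member and trimethylsiloxy in the trimethylsiloxy member. Left-hand side, both members: the pyrone `O=c1[cH:3][cH:8][cH:2][cH:1]o1` plus an alkene, with C4 double-bonded to the methylene end C6. That alkene is `[CH2:6]=[CH:4]C1CC1` in the cyclopropyl member and `[CH2:6]=[CH:4]O[Si](C)(C)C` in the trimethylsiloxy member. Right-hand side: one molecule each, a bridged bicyclic lactone, `O=C1O[C@@H:1]2[CH:2]=[CH:8][C@H:3]1[C@@H:4](C1CC1)[CH2:6]2` for the cyclopropyl member and `C[Si](C)(C)O[C@@H:4]1[CH2:6][C@@H:1]2[CH:2]=[CH:8][C@H:3]1C(=O)O2` for the trimethylsiloxy member. Each of these holds a new six-membered carbocycle. Note to self on the pyrone labels: C3 is the ring carbon bonded to the carbonyl carbon, C1 the ring carbon bonded to the ring oxygen. Same bond changes in both reactions: C3-C4 forms and C1-C6 forms, so two new bonds on the right. No bond breaks as drawn. C4-C6 drops to a single bond, as do C3-C8 and C2-C1, and C8-C2 rises to a double bond. The group sits on C4 on both sides, so it is directly on an atom whose bonds change. In the trimethylsiloxy member the atom bonded to C4 is the group's oxygen; in the cyclopropyl member it is a ring carbon.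

In the solvent model no structure is relaxed again: reactants and products stand as optimised in the gas phase; lower means more negative or less positive, and a lower member is named only where the two differ by more than 1.0 kcal/mol; a reaction energy is, for both members, the difference between the separate, relaxed molecules of the two sides, left-hand side subtracted from right-hand side; the level B3LYP-D3(BJ)/def2-SVP and electronic energy are common to the four reaction energies.

The cyclopropyl member's reaction energy in the gas phase amounts to -25.6 kcal/mol, the trimethylsiloxy member's to -24.7 kcal/mol; the two differ by 0.9 kcal/mol: too close to call.

Taken in a conductor-like polarizable continuum model of acetonitrile, the reaction energy is -24.7 kcal/mol in the cyclopropyl member's case and -23.3 kcal/mol in the trimethylsiloxy member's; the difference comes to 1.4 kcal/mol, and the lower value belongs to the cyclopropyl member.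

The difference, the trimethylsiloxy member's reaction energy less the cyclopropyl member's, is what a formal exchange would cost or give: the trimethylsiloxy member's reaction forwards together with the cyclopropyl member's backwards.

Putting the conductor-like model of acetonitrile in place of the gas phase shifts the cyclopropyl member's reaction energy by +0.9 kcal/mol and the trimethylsiloxy member's by +1.4 kcal/mol; the difference was +0.9 kcal/mol and becomes +1.4 kcal/mol: a change of 0.5 kcal/mol.

The count for this class covers 178 pairs built from 125 reactions: signs aside, the median is 1.0 kcal/mol for a reaction energy's shift and 0.4 kcal/mol for a difference's change, and 0.8 kcal/mol bounds the change in eight pairs out of ten; of 124 pairs with a lower member in the gas phase, that member is still the lower in the conductor-like model of acetonitrile in 115, the other one in none, and the call is too close in 9; this pair is one of the pairs counted for the class.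

If a further pair from the class is to be judged, take the difference as it stands in the gas phase and use that value in the conductor-like model of acetonitrile: eight pairs out of ten stay within 0.8 kcal/mol; in 115 of the 124 ranked pairs the lower member stays the same; for a single reaction energy the median shift is 1.0 kcal/mol: at least twice a difference's 0.4 kcal/mol; agreement between the two settings is counted; the accuracy of the continuum model is a separate matter.

This pair: a change of 0.5 kcal/mol in the difference, within the 0.8 kcal/mol that covers eight pairs in ten; no ranking can be given in the gas phase; in the conductor-like model of acetonitrile the cyclopropyl member is the lower.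

How often such an estimate holds was counted on some computed cases of the class; for further cases it may hold less often.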